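`C[C:7]#[N+:2][CH-:4]/[C:8](C)=[N:3]/c1cccnc1`

Methyl groups sit on C7 and on C8, one hydrogen sits on C4, and N3 carries a pyridine ring, bound through a ring carbon two bonds away from the ring nitrogen, in the step `C[C:7]#[N+:2][CH-:4]/[C:8](C)=[N:3]/c1cccnc1>>C[c:7]1[n:2][cH:4][c:8](C)[n:3]1-c1cccnc1`. As drawn, from left to right, this step is a ring closure of a C-imidoyl nitrile ylide to an imidazole. The reactant is an open chain of five atoms in the order C7, N2, C4, C8, N3, capped at one end by the methyl group on C7 and at the other by the pyridine ring on N3. C7 is triply bonded to N2, which bears a formal positive charge. N2 is singly bonded to C4, the atom with the formal negative charge. C4 is singly bonded to C8, and C8, besides its methyl group, is doubly bonded to N3. The two ends of the chain, C7 and N3, share no bond in the reactant. Joining those ends closes the chain: C7-N3 forms, and it is the one new bond. The other three changes are changes of order. C4-C8 rises to a double bond. C8-N3 drops to a single bond. C7-N2, a triple bond in the reactant, is a double bond in the product. No bond breaks as drawn, no hydrogen moves, and the product carries no formal charge. The product has a five-membered ring of C7, N2, C4, C8 and N3, an imidazole, in which N3 now bears the pyridine ring and C7 stands between N2 and N3 with its methyl group. Barriers from the reactant at its lowest located minimum, in electronic energy, in the gas phase, on geometries optimised at B3LYP-D3(BJ)/def2-SVP. At B3LYP-D3(BJ)/def2-SVP this step's barrier is 1.3 kcal/mol, at B3LYP-D3(BJ)/def2-TZVP 1.8 kcal/mol: a move by +0.5 kcal/mol. That move has a median of +0.4 kcal/mol in its class (42 steps computed alike) and runs from -0.1 kcal/mol to +0.7 kcal/mol in eight of ten: this step lies inside that span. A small median move, +0.4 kcal/mol: what counts on a next step of this class computed alike is the allowance, 0.5 kcal/mol around the barrier at B3LYP-D3(BJ)/def2-SVP with the median added: it held in eight of ten or more of these steps. For this step too the sum came within the allowance: 1.7 kcal/mol, 0.1 kcal/mol from its barrier at B3LYP-D3(BJ)/def2-TZVP; with nothing added the two barriers lie 0.5 kcal/mol apart; this step is itself among the 42 steps counted.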